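`O=[C:9]1[CH:7]=[C:4](c2ccc(Br)cc2)[CH2:2]1`

In the reactant, the carbonyl carbon C9 and the methylene carbon C2 are joined in a four-membered ring. C7, which carries one hydrogen, is bonded to C9 and stands in a ring double bond with C4. C4 is bonded to C2 and bears a phenyl ring with bromine para to the point of attachment. The step as drawn is `O=[C:9]1[CH:7]=[C:4](c2ccc(Br)cc2)[CH2:2]1>>O=[C:9]=[CH:7][C:4](c1ccc(Br)cc1)=[CH2:2]`. As drawn, from left to right, this step is an electrocyclic ring opening of a cyclobutenone to a vinylketene.

Reading across the arrow, C9-C2 breaks and the ring is gone. C9-C7 rises to a double bond, which gives the ketene end of the chain. C4-C2 rises to a double bond, which gives the methylene end, and C7-C4 drops to a single bond. The aryl group stays on C4 throughout.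

The saddle point of this step and the minima on both sides were optimised at B3LYP-D3(BJ)/def2-SVP. Both B3LYP-D3(BJ)/def2-TZVP and M06-2X/6-31G(d) enter as single points on those geometries. How high is the barrier at each of these levels? On which side of zero does the reaction energy fall at each? And how far does each single point stand from the level of the geometry?

The level here is B3LYP-D3(BJ)/def2-SVP in the gas phase and the kind of energy electronic energy, save where another is named; a barrier is measured from the reactant at its lowest located minimum. The step from the ring to the open chain faces a barrier of 25.2 kcal/mol at B3LYP-D3(BJ)/def2-SVP in the gas phase, in electronic energy, above the reactant at its lowest located minimum. The first single point gives a barrier of 23.9 kcal/mol at B3LYP-D3(BJ)/def2-TZVP//B3LYP-D3(BJ)/def2-SVP in the gas phase, in electronic energy, above the reactant at its lowest located minimum. The second gives a barrier of 28.8 kcal/mol at M06-2X/6-31G(d)//B3LYP-D3(BJ)/def2-SVP in the gas phase, in electronic energy, above the reactant at its lowest located minimum.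

Now the reaction energies, which compare the open chain with the ring. The level of the geometry gives a 0.4 kcal/mol reaction energy at B3LYP-D3(BJ)/def2-SVP in the gas phase, in electronic energy, between the reactant and the product, each at its lowest located minimum. The first single point gives a -1.8 kcal/mol reaction energy at B3LYP-D3(BJ)/def2-TZVP//B3LYP-D3(BJ)/def2-SVP in the gas phase, in electronic energy, between the reactant and the product, each at its lowest located minimum. The second gives a 2.6 kcal/mol reaction energy at M06-2X/6-31G(d)//B3LYP-D3(BJ)/def2-SVP in the gas phase, in electronic energy, between the reactant and the product, each at its lowest located minimum.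

This leaves the barrier at each single point, placed against the level of the geometry. With B3LYP-D3(BJ)/def2-SVP as the reference, B3LYP-D3(BJ)/def2-TZVP//B3LYP-D3(BJ)/def2-SVP gives a barrier, counted from the reactant at its lowest located minimum, that is 1.3 kcal/mol lower, in electronic energy in the gas phase. For the second single point, with B3LYP-D3(BJ)/def2-SVP as the reference, M06-2X/6-31G(d)//B3LYP-D3(BJ)/def2-SVP gives a barrier, counted from the reactant at its lowest located minimum, that is 3.6 kcal/mol higher, in electronic energy in the gas phase.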